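`C/[CH:6]=[CH:2]/[CH:1]=[CH2:8].C/[CH:7]=[CH:9]/[N+](=O)[O-]`

Both reactions start from the same diene, `[CH2:8]=[CH:1]/[CH:2]=[CH:6]/C`, and in both it meets an alkene with a methyl group on C7. The bond changes are also common to the pair: C8-C7 and C6-C9 form, C1-C2 gains double-bond character, and C8-C1, C2-C6 and C7-C9 each drop to a single bond. A six-membered ring closes. The one difference is the group on C9, nitro in `C/[CH:7]=[CH:9]/[N+](=O)[O-]` and formyl in `C/[CH:7]=[CH:9]/C=O`. C9 gains a bond in the reaction, and the group therefore sits directly on a reacting atom.

Two questions are open. How high is the barrier in each member? And at each transition state, how do the two new bonds stand relative to each other?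

The energies need a convention: unless something else is named, an energy here is an electronic energy at ωB97M-V/def2-TZVP on geometries from B3LYP-D3(BJ)/def2-SVP in the gas phase, and a barrier is counted from the separated molecules. In the calculation, going from the nitro member to the formyl member raises the barrier in electronic energy above the separated molecules at ωB97M-V/def2-TZVP//B3LYP-D3(BJ)/def2-SVP in the gas phase by 3.5 kcal/mol, from 15.7 kcal/mol to 19.2 kcal/mol.

Each transition state is exo, with the reacting atoms in a ring of six atoms, and that of the formyl member is also s-cis. The varied group stands on C9, an atom of C6-C9, and the inquiry starts with that bond and then turns to C8-C7. Progress needs a measure as well: the bond orders are of Wiberg's kind, in the IAO basis, at B3LYP-D3(BJ)/def2-SVP. At the transition state of the nitro member, C6-C9 is less advanced than C8-C7, and at the transition state of the formyl member, C6-C9 is less advanced than C8-C7. Set side by side, the two members are about the same in the mean share of their change in bond order that the two forming bonds have made, the share of its change in bond order that C8-C7 has made, the share of its change in bond order that C6-C9 has made and the synchronicity, all at the transition state. As for the place on the path, the transition state is early in both members.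

Where does each step end? The two products are `C[C@@H]1C=CC[C@H](C)[C@H]1[N+](=O)[O-]` and `C[C@@H]1C=CC[C@H](C)[C@H]1C=O`, and the reaction energy in electronic energy between the separate, relaxed molecules of the two sides at ωB97M-V/def2-TZVP//B3LYP-D3(BJ)/def2-SVP in the gas phase for the nitro member, -48.3 kcal/mol, is lower than that for the formyl member, -40.7 kcal/mol. The geometry calculation has its own pair of barriers, and the barrier in electronic energy above the separated molecules at B3LYP-D3(BJ)/def2-SVP in the gas phase for the nitro member, 7.9 kcal/mol, is lower than that for the formyl member, 12.2 kcal/mol.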